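How high is the barrier of this hydrogen move, and what does "the barrier" mean when several numbers can be quoted for it?

Start with the drawing: `C/[C:6]([CH3:7])=[C:4](C)/[CH:1]=[N:8]/c1cccnc1>>C[C:6](=[CH2:7])/[C:4](C)=[CH:1]\[NH:8]c1cccnc1`. The imine nitrogen N8 carries a pyridyl ring, and C1 carries one hydrogen. C4 bears a methyl group, while C6 bears two methyl groups, one of which is C7 with H7 on it. H7-N8 forms and H7-C7 breaks. C7-C6 rises to a double bond and C4-C1 rises to a double bond, while C6-C4 drops to a single bond and C1-N8 drops to a single bond.

The step drawn here, read from left to right, is a [1,5] sigmatropic shift of hydrogen from a methyl group, cis to the imine carbon and facing the lone pair of nitrogen, to the nitrogen of a 1-azadiene, giving a dienamine.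

The forecaster reasoned that the chain would have to fold into a ring-like shape. It also reasoned that the step would have to break a strong bond at the methyl carbon. The forecaster thought that the nitrogen end would ease the climb somewhat, with its lone pair assisting. For the product, one would expect two opposing effects. The enamine nitrogen should gain by conjugation with the new diene and the pyridyl ring. Trading a strong carbon-nitrogen double bond for a carbon-carbon double bond should cost energy, and losing the tetrasubstituted alkene to a terminal methylene should cost more. The forecaster concluded that the product would lie above the reactant.

Now for numbers, where energies are given in electronic energy at ωB97M-V/def2-TZVP//B3LYP-D3(BJ)/def2-SVP in the gas phase and a barrier is counted from the reactant at its lowest located minimum, unless something else is named. The calculation finds a barrier that comes to 31.1 kcal/mol above the reactant at its lowest located minimum, in electronic energy at ωB97M-V/def2-TZVP//B3LYP-D3(BJ)/def2-SVP in the gas phase. The blind forecast of 33.0 kcal/mol for the barrier in electronic energy above the reactant at its lowest located minimum at ωB97M-V/def2-TZVP//B3LYP-D3(BJ)/def2-SVP in the gas phase came out 1.9 kcal/mol too high, which counts as a hit.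

A second starting point exists: the minimum at the reactant end of the path. Counted from there, the step has a barrier that comes to 28.4 kcal/mol above the minimum at the reactant end of the path, in electronic energy at ωB97M-V/def2-TZVP//B3LYP-D3(BJ)/def2-SVP in the gas phase.

Next, keep the geometries and change the method. With the saddle point and the minima on both sides kept as optimised at B3LYP-D3(BJ)/def2-SVP, the barrier in electronic energy above the reactant at its lowest located minimum in the gas phase comes to 26.5 kcal/mol at B3LYP-D3(BJ)/def2-SVP, 31.1 kcal/mol at B3LYP/6-31G(d), 30.4 kcal/mol at M06-2X/6-311+G(d,p), 30.6 kcal/mol at M06-2X/def2-TZVP and 31.1 kcal/mol at ωB97M-V/def2-TZVP. Take the geometry's own level as the reference. Going from B3LYP-D3(BJ)/def2-SVP to B3LYP/6-31G(d)//B3LYP-D3(BJ)/def2-SVP, in electronic energy in the gas phase, raises the barrier, counted from the reactant at its lowest located minimum, by 4.6 kcal/mol. In the same way, going from B3LYP-D3(BJ)/def2-SVP to M06-2X/6-311+G(d,p)//B3LYP-D3(BJ)/def2-SVP, in electronic energy in the gas phase, raises the barrier, counted from the reactant at its lowest located minimum, by 3.9 kcal/mol. Staying with that functional, going from B3LYP-D3(BJ)/def2-SVP to M06-2X/def2-TZVP//B3LYP-D3(BJ)/def2-SVP, in electronic energy in the gas phase, raises the barrier, counted from the reactant at its lowest located minimum, by 4.1 kcal/mol.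

Solvent comes last. The barrier, counted from the reactant at its lowest located minimum, moves by 0.9 kcal/mol on the way from the gas phase into a conductor-like polarizable continuum model of acetonitrile, at B3LYP-D3(BJ)/def2-SVP, in electronic energy: the two values count as about the same. Next, the barrier, counted from the reactant at its lowest located minimum, moves by 0.9 kcal/mol on the way from the gas phase into the SMD (solvation model based on density) continuum model of acetonitrile, at B3LYP-D3(BJ)/def2-SVP, in electronic energy: the two values count as about the same. The barrier, counted from the reactant at its lowest located minimum, moves by 0.5 kcal/mol on the way from the gas phase into a conductor-like polarizable continuum model of toluene, at B3LYP-D3(BJ)/def2-SVP, in electronic energy: the two values count as about the same. Finally, the barrier, counted from the reactant at its lowest located minimum, moves by 0.3 kcal/mol on the way from the gas phase into the SMD (solvation model based on density) continuum model of toluene, at B3LYP-D3(BJ)/def2-SVP, in electronic energy: the two values count as about the same.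

Where does the step lead? The path shows a 0.6 kcal/mol reaction energy between the minima at the two ends of the path, in electronic energy at B3LYP-D3(BJ)/def2-SVP in the gas phase. The step carries a 1.6 kcal/mol reaction energy between the minima at the two ends of the path, in electronic energy at ωB97M-V/def2-TZVP//B3LYP-D3(BJ)/def2-SVP in the gas phase. The calculation has a 3.9 kcal/mol reaction energy between the reactant and the product, each at its lowest located minimum, in electronic energy at ωB97M-V/def2-TZVP//B3LYP-D3(BJ)/def2-SVP in the gas phase. The blind forecast of 5.0 kcal/mol for the reaction energy in electronic energy between the reactant and the product, each at its lowest located minimum at ωB97M-V/def2-TZVP//B3LYP-D3(BJ)/def2-SVP in the gas phase came out 1.1 kcal/mol too high, which counts as a hit.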